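Take the step as drawn: `[Ni:5](<-[P:4](C(C)C)(C(C)C)C(C)C)([Cl:3])[CH2:6][CH2:1]c1cc(-c2cccnc2)ccc1C(N)=O>>[NiH:5]<-1([Cl:3])(<-[P:4](C(C)C)(C(C)C)C(C)C)<-[CH:1](=[CH2:6]1)c1cc(ccc1C(=O)N)-c1cnccc1`

Walk it from the far end of the start form. A pyridine ring is bonded to a benzene ring, and that benzene ring also carries an amide group and C1. C1 holds H1 and is bonded to C6, and C6 is bonded to Ni5. What sits on the metal? At the start Ni5 bears triisopropylphosphine and chloride. At the start H1 and C1 are held by Ni5 in an agostic contact that is not drawn. What happens next? The step is the loss of a beta hydrogen from a nickel alkyl to the metal. As drawn, Ni5-H1 forms, and C1-H1 breaks; C1 joins Ni5 as part of the bound alkene. Both geometries and energies were obtained with the neural network potential OrbMol v2. How do you read the end form? An arrow in the drawing marks a ligand atom that lends electrons to the metal, and arrows from neighbouring carbons stand for one side-on hold.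

The forecaster was given the drawing, the kind of step, the method and a note on the starting form, but no number. The forecaster reasoned that the agostic C1-H1 bond already partly filled the open site, so the hydrogen needed no rotation and no ligand loss, and the barrier was mostly the further stretching of an activated bond. The forecaster judged that chloride kept Ni5 electrophilic, which favoured hydride transfer, while the bulky phosphine held the centre at low coordination. Turning C6 into part of a side-on alkene seemed to relieve the pressure between two strong donors set against each other. C1 was benzylic, which weakened its bond to H1, and the forming alkene was conjugated with the aryl ring, whose amide made the styrene a better acceptor of electrons from nickel, while the pyridyl group seemed too remote to matter. A strong nickel-hydride bond and the held alkene offset most of what was lost, yet such products tended to sit a little above the agostic alkyl, so the forecaster looked for a small uphill step and a small barrier. The saddle point was judged late, with Ni5-H1 nearly formed.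

Now follow the atoms through the calculation. At the start C1-H1 is 1.24 Å, and Ni5-C1 is 2.08 Å at the start. Ni5-H1 moves from 1.59 Å through 1.44 Å at the saddle to 1.43 Å. The forecast of 1.47 Å for Ni5-H1 at the saddle was 0.03 Å too long. What of the carbons? At the transition state C6-C1 stands at 1.40 Å; it is 1.47 Å at the start and 1.36 Å at the end. Ni5-C6 moves from 1.89 Å at the start to 2.01 Å at the transition state. And the ligands? Ni5-P4 is 2.19 Å at the saddle point, against 2.26 Å at the start and 2.14 Å at the end. Ni5-Cl3 moves from 2.17 Å through 2.22 Å at the saddle to 2.24 Å. At the start C6 stands across Ni5 from P4, at the end the former H1 from Cl3; rearranged forms were left out. No length is given for C1-H1 at the transition state, where the method is less certain.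

How much energy does the step take? OrbMol v2 was fitted to ωB97M-V/def2-TZVPD, and a small network trained at that level on similar steps corrected the electronic energies. All three points were computed with paired spins, as a singlet. Barriers count from the starting form, as gas-phase electronic energy. The step demands a climb of 2.4 kcal/mol to the saddle point. The path was traced from a single initial conformer. The forecast of 6.0 kcal/mol for the barrier ended up 3.6 kcal/mol too high. The second minimum sits 1.3 kcal/mol above the first. For end minus start the guess stood at 3.0 kcal/mol, 1.7 kcal/mol too high. How firm is all this? One barrier of the step, forward or back, is near the method's error. The electronic energies contain no zero-point energy, and a hydrogen moves in this step. The reverse barrier stays below one kcal/mol once zero-point energy is added.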